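`[CH:1]#[N+:5][S-:4].[CH2:2]=[O:6]`

Which of the bonds C1-C2, S4-O6, C1-N5 and C2-O6 have to be made, and which have to be broken, in `[CH:1]#[N+:5][S-:4].[CH2:2]=[O:6]>>[CH:1]1=[N:5][S:4][O:6][CH2:2]1`?

The step drawn here, read from left to right, is a 1,3-dipolar cycloaddition of a nitrile sulfide to a carbonyl group.

This way round is one of two ways in which these two partners could add; calculation alone does not settle which way such partners take in an experiment.

What stands on the two sides? The left side holds two molecules. One is the nitrile sulfide `[CH:1]#[N+:5][S-:4]`, with a triple bond C1-N5, a positive formal charge on N5 and a negative formal charge on S4. The other is formaldehyde, `[CH2:2]=[O:6]`, with a double bond C2-O6. The right side holds one molecule, `[CH:1]1=[N:5][S:4][O:6][CH2:2]1`, which has a five-membered ring and carries no formal charges.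

Which bonds are new? C1-C2 forms between the two carbon atoms, and S4-O6 forms between sulfur and oxygen.

Which bonds are gone? No pair of bonded atoms comes apart in the drawing. Between C1 and N5 the right side has a double bond in the ring. C2-O6 drops to a single bond.

What else sits at the reacting carbons? C1 bears one hydrogen and C2 bears two, and neither carbon carries any other group.

Everything here is at B3LYP-D3(BJ)/def2-SVP in the gas phase, the geometries and harmonic frequencies too; in this class two molecules become one; a reaction energy here is the product side's energy less the reactant side's, taken between the separate, relaxed molecules of the two sides. A correction of +5.2 kcal/mol leads from this step's reaction energy of -21.7 kcal/mol in electronic energy to -16.5 kcal/mol with zero-point energy. Every vibration keeps some energy even at absolute zero, its zero-point energy; one molecule made from two has more vibrations than the two had together. Class aside, over 22,029 computed steps in which two molecules become one, none larger than 28 non-hydrogen atoms, the middle one of the corrections is +4.5 kcal/mol; four in five stay between +3.4 kcal/mol and +5.6 kcal/mol; for a step whose class is not counted, that gives: electronic reaction energy plus 4.5 kcal/mol, margin 1.1 kcal/mol. That margin comes from the classes counted, most of them cycloadditions, and holds less often outside them. For the 63 steps counted in this class alone the correction has a median of +3.7 kcal/mol and spans +3.1 kcal/mol to +4.6 kcal/mol in four cases of five; the step told here stands over that range. The reaction energy with zero-point energy of a further step of this class is estimated by its electronic reaction energy plus 3.7 kcal/mol, the margin being 0.9 kcal/mol, that range's farthest reach from its median; what the margin covers is the correction's spread, not the error of a reaction energy. The coarser rule, worked on this step, gives -17.2 kcal/mol where the calculation has -16.5 kcal/mol: 0.7 kcal/mol apart, inside the coarser rule's margin of 1.1 kcal/mol. By the class's rule the estimate is -21.7 kcal/mol plus 3.7 kcal/mol, or -18.0 kcal/mol: a gap of 1.5 kcal/mol to the computed -16.5 kcal/mol, outside that rule's margin of 0.9 kcal/mol; here the coarser rule comes nearer. With the geometries unchanged, a better level, ωB97M-V/def2-TZVP, gives this step an electronic reaction energy of -32.3 kcal/mol.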